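Step for these notes: `C/[N+:6]([O-:5])=[CH:8]/c1ccc(F)cc1.FC(F)[C:7]#[CH:9]>>C[N:6]1[O:5][CH:9]=[C:7](C(F)F)[C@H:8]1c1ccc(F)cc1`. On the left, C8 carries the para-fluorophenyl ring and one hydrogen, and it is double-bonded to N6. N6 has a methyl group and O5, with a formal positive charge on N6 and a negative one on O5. In the second molecule, C7 bears the difluoromethyl group, and C9 is the terminal carbon with its one hydrogen. C8-C7 and O5-C9 are the two new bonds. C8-N6 drops to a single bond, and C7-C9 drops from a triple to a double bond. The product `CN1OC=C(C(F)F)[C@H]1c1ccc(F)cc1` has a ring of five atoms, and the two formal charges are gone.

The step drawn here, read from left to right, is a 1,3-dipolar cycloaddition of a nitrone to an alkyne.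

What number is the barrier of this step? Which kind of energy does it come in, and from which starting point is it counted?

These notes need one convention: energies are given in electronic energy at ωB97M-V/def2-TZVP//B3LYP-D3(BJ)/def2-SVP in the gas phase and a barrier is counted from the separated molecules, unless something else is named. Under that convention, the saddle point has a barrier that comes to 10.4 kcal/mol in electronic energy above the separated molecules at ωB97M-V/def2-TZVP//B3LYP-D3(BJ)/def2-SVP in the gas phase. Zero-point energy is the vibrational energy that a molecule keeps even in its lowest vibrational state. Including it, the step has a barrier that comes to 11.3 kcal/mol in electronic energy with zero-point energy above the separated molecules at ωB97M-V/def2-TZVP//B3LYP-D3(BJ)/def2-SVP in the gas phase. Next in line stands a barrier that comes to 10.9 kcal/mol in enthalpy above the separated molecules at ωB97M-V/def2-TZVP//B3LYP-D3(BJ)/def2-SVP in the gas phase. The step then carries a barrier that comes to 24.0 kcal/mol in free energy (harmonic, 1 atm) above the separated molecules at ωB97M-V/def2-TZVP//B3LYP-D3(BJ)/def2-SVP in the gas phase. Swapping the treatment of the low modes, the step has a barrier that comes to 25.1 kcal/mol in free energy (low modes after Grimme, 1 atm) above the separated molecules at ωB97M-V/def2-TZVP//B3LYP-D3(BJ)/def2-SVP in the gas phase. The standard state is the last switch. With harmonic modes the step has a barrier that comes to 22.1 kcal/mol in free energy (harmonic, 1 M) above the separated molecules at ωB97M-V/def2-TZVP//B3LYP-D3(BJ)/def2-SVP in the gas phase. With the low-mode treatment it has a barrier that comes to 23.2 kcal/mol in free energy (low modes after Grimme, 1 M) above the separated molecules at ωB97M-V/def2-TZVP//B3LYP-D3(BJ)/def2-SVP in the gas phase.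

Now the starting point. Two partners offer two places to start: the separated molecules and the complex they form. Counting from the second, the saddle point has a barrier that comes to 17.8 kcal/mol in electronic energy above the complex of the two partners at ωB97M-V/def2-TZVP//B3LYP-D3(BJ)/def2-SVP in the gas phase. On that same footing the step has a barrier that comes to 20.3 kcal/mol in free energy (harmonic, 1 atm) above the complex of the two partners at ωB97M-V/def2-TZVP//B3LYP-D3(BJ)/def2-SVP in the gas phase. Counted from the complex of the two partners the barrier in electronic energy at B3LYP-D3(BJ)/def2-SVP in the gas phase is 9.7 kcal/mol higher than counted from the separated molecules. One caution: in a basis of this size each partner borrows the other's basis functions once the two are close, which lowers the complex and the transition state by a few kcal/mol against the separated molecules (basis-set superposition).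

That leaves where the step leads. The path shows a -41.2 kcal/mol reaction energy in electronic energy between the minima at the two ends of the path at B3LYP-D3(BJ)/def2-SVP in the gas phase. The step shows a -44.7 kcal/mol reaction energy in electronic energy between the minima at the two ends of the path at ωB97M-V/def2-TZVP//B3LYP-D3(BJ)/def2-SVP in the gas phase.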